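`C[N:1]1[C:5](=[O:9])[C:7](=O)[CH:6]=[C:2]1C(F)F`

Reading the drawing: ring atom N1 carries a methyl group, its neighbour C2 carries a difluoromethyl group, C6 carries one hydrogen, and C5 and C7 each carry a carbonyl oxygen, the one on C5 being O9. The step as drawn is `C[N:1]1[C:5](=[O:9])[C:7](=O)[CH:6]=[C:2]1C(F)F>>C/[N:1]=[C:2](\C(F)F)[CH:6]=[C:7]=O.[C-:5]#[O+:9]`. As drawn, from left to right, this step is a loss of carbon monoxide from a pyrrole-2,3-dione to an imidoylketene. The reactant is a single five-membered ring running N1, C5, C7, C6, C2 and back to N1, with a double bond between C6 and C2. Two bonds break: N1-C5 and C5-C7. Those are the only two ring bonds at C5, and O9 is its one other partner. C5 and O9 make up the second product, carbon monoxide, drawn with a triple bond between them, a formal minus charge on C5 and a formal plus charge on O9. The other product is an open chain. N1-C2 rises to a double bond, which makes C2 the imine carbon. C6-C2 drops to a single bond. C7-C6 rises to a double bond, and C7 becomes the ketene carbon, doubly bonded to C6 and to its oxygen. Every bond on the product side joins atoms that were already bonded in the ring.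

The comparison is of electronic energies in the gas phase; the two levels differ in how the energy is computed, not in the structures: the geometries are those of B3LYP-D3(BJ)/def2-SVP; each reaction energy is taken between the separate, relaxed molecules of the two sides. This step's reaction energy reads 39.7 kcal/mol at B3LYP-D3(BJ)/def2-SVP and 30.6 kcal/mol at B3LYP-D3(BJ)/def2-TZVP: the reaction energy shifts by -9.1 kcal/mol. Over 226 counted steps of this class, the shift has its median at -9.1 kcal/mol; -9.6 kcal/mol to -8.5 kcal/mol holds eight of ten; this step, one of those counted, lies inside that span. As to a further step of the class, its reaction energy at B3LYP-D3(BJ)/def2-SVP less 9.1 kcal/mol stands for the one at B3LYP-D3(BJ)/def2-TZVP, with a margin of 0.6 kcal/mol, that span's farthest reach from its median; such a margin covers the move from one level to the other and says nothing of the error left at the second. Worked on this step, 39.7 kcal/mol less 9.1 kcal/mol makes 30.6 kcal/mol: the value at B3LYP-D3(BJ)/def2-TZVP, to the tenth.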